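`CC(=O)[C:5]#[N+:7][S-:8].COC[C:1](c1ncco1)=[O:9]`

We have two bonds to make, C5-C1 and S8-O9, and none to break outright, in this reaction: `CC(=O)[C:5]#[N+:7][S-:8].COC[C:1](c1ncco1)=[O:9]>>COC[C@:1]1(c2ncco2)[C:5](C(C)=O)=[N:7][S:8][O:9]1`. As drawn, from left to right, this step is a 1,3-dipolar cycloaddition of a nitrile sulfide to a carbonyl group. This way round is one of two ways in which these two partners could add; calculation alone does not settle which way such partners take in an experiment.

Let us take the drawing slowly, atom by atom, starting on the left. In the nitrile sulfide, C5 carries an acetyl group and is triply bonded to N7, and N7 in turn carries S8. The formal charges are plus on N7 and minus on S8. In the carbonyl compound, C1 is the carbonyl carbon, double-bonded to O9. It also carries a methoxymethyl group and an oxazole ring, attached through the ring carbon that stands between the ring nitrogen and the ring oxygen.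

Now the right-hand side. C5 and C1 are joined, S8 and O9 are joined, and the chain running through C1, C5, N7, S8 and O9 closes on itself. The new ring holds five atoms. In the drawing, C1-O9 drops to a single bond, and C5-N7 stands double where it stood triple. C1 now carries four different substituents. The acetyl group, the methoxymethyl group and the oxazole ring appear on the right just as they appear on the left, and the drawn changes all sit on the five atoms of the new ring.

What we want from the calculation is a walk along the path, taken slowly, point by point. Two conventions for the board: energies are given in electronic energy at B3LYP-D3(BJ)/def2-SVP in the gas phase and a barrier is counted from the complex of the two partners, unless something else is named, and bond orders are Wiberg bond orders in the IAO basis.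

Walking from the reactant end, we watch C5 and C1, and also S8 and O9: once 50% of the stretch of the path in which the bonds change lies behind, the electronic energy at B3LYP-D3(BJ)/def2-SVP in the gas phase has come to 21.6 kcal/mol above the complex of the two partners; C5-C1 measures 2.02 Å (bond order 0.40), S8-O9 measures 2.40 Å (0.27). Where does the transition state lie? The transition state lies at 51% of the stretch of the path in which the bonds change. How high is that saddle point? The calculation finds a 21.6 kcal/mol barrier at B3LYP-D3(BJ)/def2-SVP in the gas phase, in electronic energy, above the complex of the two partners. Beside it stands a 23.6 kcal/mol barrier at ωB97M-V/def2-TZVP//B3LYP-D3(BJ)/def2-SVP in the gas phase, in electronic energy, above the complex of the two partners. How far have the two forming bonds come there? Early or late is judged here by the bond orders: on average the two forming bonds have come 39% of their way at the transition state (early under 40%, late over 60%), which makes it early; the place on the way, in per cent of the stretch, is a second measure. Along the path the bonds change in one stage.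

Next we read C5-C1 and S8-O9 again: once 74% of the stretch of the path in which the bonds change lies behind, the electronic energy at B3LYP-D3(BJ)/def2-SVP in the gas phase has come to 14.0 kcal/mol above the complex of the two partners; C5-C1 measures 1.69 Å (bond order 0.79), S8-O9 measures 2.19 Å (0.57). The path goes on beyond the point at 74% of that stretch: the energy there is still 21.5 kcal/mol above the minimum at the product end of the path. The calculation puts the step at a -7.5 kcal/mol reaction energy at B3LYP-D3(BJ)/def2-SVP in the gas phase, in electronic energy, between the minima at the two ends of the path. This step's reaction energy is better taken from ωB97M-V/def2-TZVP, which on the same geometries gives -21.8 kcal/mol.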